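Start with what sits on the reacting atoms in `CC(C)(C)[N+:3](=[CH2:7])[O-:2].CC(=O)O[CH:9]=[CH2:6]>>CC(=O)O[C@H:9]1[O:2][N:3](C(C)(C)C)[CH2:7][CH2:6]1`. In the dipole `CC(C)(C)[N+:3](=[CH2:7])[O-:2]`, nitrogen N3 carries a tert-butyl group and a formal plus charge, and it stands between the two ends that will react: the bare methylene carbon C7 and the oxygen O2, which carries the formal minus charge. In the alkene `CC(=O)O[CH:9]=[CH2:6]`, the two ends differ: C9 bears the acetoxy group, and C6 is a bare methylene end. The dipole has two ends and so has the alkene, so there are two ways to pair them. One way, C7-C6 and O2-C9 form, which gives `CC(=O)O[C@@H:9]1[CH2:6][CH2:7][N:3](C(C)(C)C)[O:2]1`, a ring of five atoms with C9 between O2 and C6. The other way, C7-C9 and O2-C6 form, which gives `CC(=O)O[C@H:9]1[CH2:6][O:2][N:3](C(C)(C)C)[CH2:7]1`, again a ring of five atoms, now with C9 between C7 and C6. Either way, C6-C9 drops to a single bond and C7-N3 drops to a single bond. Each pairing comes in an exo and an endo form. That gives four paths from the same two molecules: exo and endo substituted carbon at oxygen, endo and exo substituted carbon at carbon.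

From these structures one would expect C7 to bond to C6 and O2 to bond to C9. The forecaster reasoned that C6 would carry the larger frontier coefficient and would be the more open end. It reasoned, mistakenly, that this pairing would keep the acetoxy-bearing carbon farther away from the tert-butyl group; in fact C9 is the same number of bonds from N3 in either pairing. The forecaster argued that the other pairing would bring the acetoxy group next to the tert-butyl group (the same mistake, since C7 stands between C9 and N3) and mismatch the electronics, so both of its paths should lie higher. It reasoned that endo would press the acetoxy group against the tert-butyl group, so exo should lie below endo in each pairing. The forecaster expected that the split between the pairings would exceed the split between exo and endo.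

What follows is electronic energy at ωB97M-V/def2-TZVP on geometries from B3LYP-D3(BJ)/def2-SVP in the gas phase, with each barrier counted from the separated molecules, wherever nothing else is named. The blind forecast that the barriers would rise in the order the exo substituted carbon at oxygen path, the endo substituted carbon at oxygen path, the exo substituted carbon at carbon path and the endo substituted carbon at carbon path holds as far as the calculation tells them apart: in rising order of the barrier in electronic energy above the separated molecules at ωB97M-V/def2-TZVP//B3LYP-D3(BJ)/def2-SVP in the gas phase: the exo substituted carbon at oxygen path, 10.3 kcal/mol; the endo substituted carbon at carbon path, 13.3 kcal/mol, and the endo substituted carbon at oxygen path, 13.4 kcal/mol, and the exo substituted carbon at carbon path, 14.1 kcal/mol, about the same.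

Now the saddle points, one pairing at a time. The charges are IAO charges and the bond orders are of Wiberg's kind, in the IAO basis, at B3LYP-D3(BJ)/def2-SVP. In the oxygen pairing the bonds to watch are C7-C6 and O2-C9: the exo path shows lengths of 2.12 Å for C7-C6 and 2.15 Å for O2-C9 at the transition state of the exo substituted carbon at oxygen path, and the endo path shows lengths of 2.15 Å for C7-C6 and 2.13 Å for O2-C9 at the transition state of the endo substituted carbon at oxygen path. In the carbon pairing the bonds to watch are C7-C9 and O2-C6. The endo path has lengths of 2.08 Å for C7-C9 and 2.08 Å for O2-C6 at the transition state of the endo substituted carbon at carbon path, and the exo path has lengths of 2.11 Å for C7-C9 and 2.07 Å for O2-C6 at the transition state of the exo substituted carbon at carbon path. At the transition state of the exo substituted carbon at carbon path, C7-C9 and O2-C6 are about equally far along.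

Back to the fork itself, where the barrier in electronic energy above the separated molecules at ωB97M-V/def2-TZVP//B3LYP-D3(BJ)/def2-SVP in the gas phase of the exo substituted carbon at oxygen path lies 3.0 kcal/mol below that of the endo substituted carbon at carbon path. The exo substituted carbon at oxygen path is favoured over the endo substituted carbon at carbon path, of the paths computed. Within the oxygen pairing, the barrier in electronic energy above the separated molecules at ωB97M-V/def2-TZVP//B3LYP-D3(BJ)/def2-SVP in the gas phase of the endo substituted carbon at oxygen path lies 3.1 kcal/mol above that of the exo substituted carbon at oxygen path. Across the two exo paths, the barrier in electronic energy above the separated molecules at ωB97M-V/def2-TZVP//B3LYP-D3(BJ)/def2-SVP in the gas phase of the exo substituted carbon at oxygen path lies 3.8 kcal/mol below that of the exo substituted carbon at carbon path. The four paths cover a range of 3.8 kcal/mol between the lowest and the highest value of the barrier in electronic energy above the separated molecules at ωB97M-V/def2-TZVP//B3LYP-D3(BJ)/def2-SVP in the gas phase in the series.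

What sets these saddle points apart? Take their place on the path. The transition state of the exo substituted carbon at oxygen path is early, and the transition state of the endo substituted carbon at oxygen path is early. For the carbon pairing, the transition state of the endo substituted carbon at carbon path is central, and the transition state of the exo substituted carbon at carbon path is central.

Next, the charges on the reacting atoms. On the oxygen end of the dipole, in rising order of the charge on O2 at the transition state: the exo substituted carbon at oxygen path, -0.47 e; the endo substituted carbon at oxygen path, -0.44 e, and the endo substituted carbon at carbon path, -0.42 e, and the exo substituted carbon at carbon path, -0.42 e, about the same. The two alkene carbons come next, C6 and then C9 in each case. The exo path at oxygen shows C6 with a charge of -0.34 e at the transition state of the exo substituted carbon at oxygen path and C9 with a charge of 0.10 e. The endo path at oxygen shows C6 with a charge of -0.35 e at the transition state of the endo substituted carbon at oxygen path and C9 with a charge of 0.09 e. The endo path at carbon shows C6 with a charge of -0.23 e at the transition state of the endo substituted carbon at carbon path and C9 with a charge of 0.00 e. The exo path at carbon shows C6 with a charge of -0.23 e at the transition state of the exo substituted carbon at carbon path and C9 with a charge of 0.00 e.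

And what of the finished rings? In rising order of the reaction energy in electronic energy between the separate, relaxed molecules of the two sides at ωB97M-V/def2-TZVP//B3LYP-D3(BJ)/def2-SVP in the gas phase: the endo substituted carbon at oxygen path, -40.0 kcal/mol, and the exo substituted carbon at oxygen path, -40.0 kcal/mol, about the same; the endo substituted carbon at carbon path, -34.7 kcal/mol, and the exo substituted carbon at carbon path, -34.7 kcal/mol, about the same.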